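Question: at what point of its path does the saddle point of the step `Fc1ccccc1[C@@H:5]1[CH:2]=[CH:7][CH2:9]1>>Fc1ccccc1/[CH:5]=[CH:2]\[CH:7]=[CH2:9]` lie, and where does that point stand among the steps of its class?

The bond that has to break is C5-C9, the single bond between the ring carbon that bears the aryl group and the ring methylene carbon. No bond has to be made between atoms that are unbonded in the reactant. The other changes are changes of order along the same carbon skeleton: C5-C2 rises to a double bond, C7-C9 rises to a double bond, and C2-C7 drops to a single bond. The molecule on the left contains a carbocycle of four atoms with one double bond in it. The molecule on the right is an open-chain diene, with two double bonds joined through a single bond. The step drawn here, read from left to right, is an electrocyclic ring opening of a cyclobutene.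

Atom by atom, the reacting carbons differ in what they carry. C5 is the saturated ring carbon of the reactant and a stereocentre as drawn: it bears one hydrogen and the aryl group, and it is bonded to C2 and C9 in the ring. The aryl group is a phenyl ring with a fluorine on the aromatic carbon adjacent to the one bonded to C5, so the fluorine stands next to the reacting atoms and on none of them. C2 and C7 are the two alkene carbons of the reactant, each with one hydrogen. C9 is a methylene carbon with two hydrogens and no other group.

In the product, C5, C2, C7 and C9 form a chain in that sequence. Each of these carbons keeps its hydrogens, and the aryl group stays on C5, which is now an alkene carbon at one end of the diene. C9 is the methylene end at the other. The product is drawn with the aryl group and C7 cis to each other across C5-C2. The bond to watch along the path is C5-C9.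

A bond's progress is the share made of its change in Wiberg bond order from end to end of the path; the energies, electronic, in the gas phase, at B3LYP-D3(BJ)/def2-SVP, count from the minimum at the reactant end of the path. 35.4 kcal/mol is the barrier, -9.6 kcal/mol the reaction energy. At the saddle point C5-C9 measures 2.20 Å (bond order 0.56). The 210 steps of its class, computed alike, have a median of 45% for how far the breaking bond has come at the saddle point, and eight of ten lie between 41% and 49%; here it is 46%: this step lies inside that span. Of these steps the half with a reaction energy of -9.5 kcal/mol or under has its saddle points at a median of 46%, the other half at 43%: in this class the two halves do not part clearly; this step is of the more downhill half. Over 87 classes computed alike the classes' saddle points lie at a median of 27% in the most downhill third of the classes, by their median reaction energies (-107.9 kcal/mol to -31.5 kcal/mol), of 39% in the middle third and of 51% in the third at the uphill end (-9.5 kcal/mol to +39.7 kcal/mol); this step's class, at -9.5 kcal/mol, stands in the last third; for related steps textbooks know this direction, the more downhill the earlier the saddle point, as the Hammond postulate.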